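`[BH3-:4][NH3+:6].C/[N:5]=[CH:1]/c1cc(F)cc(F)c1>>[BH2:4][NH2:6].C[NH:5][CH2:1]c1cc(F)cc(F)c1`

`[BH3-:4][NH3+:6].C/[CH:1]=[N:5]/C>>[BH2:4][NH2:6].C[CH2:1][NH:5]C`

Taken from left to right as drawn, the one reaction is a transfer of two hydrogens from an amine borane to an imine and so is the other.

Single change between the two: the group on C1, 3,5-difluorophenyl in the 3,5-difluorophenyl member and methyl in the methyl member. Left-hand side of both: the amine borane, with B4 bonded to N6, H4 on B4, H6 on N6 and formal charges on B4 and N6, plus the imine, whose C1-N5 is drawn double. Right-hand side of both: a neutral molecule of B4 and N6, each holding two hydrogens, plus a secondary amine. In that amine the 3,5-difluorophenyl member has a 3,5-difluorobenzyl group on N5 and the methyl member an ethyl group, with C1 as the attachment atom in each. Two bonds are new on the right: H6-N5 and H4-C1. Two are gone: H6-N6 and B4-H4. C1-N5 drops to a single bond. The changed group sits directly on C1 on both sides, so on an atom whose bonds change, and next to N5. In the 3,5-difluorophenyl member a ring carbon is what touches C1, and the two fluorines stand further off, at the two meta positions of that ring.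

Two reaction energies within 1.0 kcal/mol of each other are too close to call; otherwise the more negative one is named as the lower; neither the kind of energy nor the level changes: each number is an electronic reaction energy at B3LYP-D3(BJ)/def2-SVP; the structures of reactants and products were optimised once, in the gas phase, and both media use them; for both members the reaction energy is taken between the separate, relaxed molecules of the two sides, right-hand side less left-hand side.

In the gas phase, -24.5 kcal/mol is computed as the reaction energy of the 3,5-difluorophenyl member, -26.5 kcal/mol as that of the methyl member: a difference of 2.0 kcal/mol, and the methyl member lies lower.

The 3,5-difluorophenyl member has a reaction energy of -13.7 kcal/mol in a conductor-like polarizable continuum model of acetonitrile, the methyl member one of -15.1 kcal/mol, so that the methyl member lies 1.4 kcal/mol lower.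

The difference, the methyl member's reaction energy less the 3,5-difluorophenyl member's, is what a formal exchange would cost or give: the methyl member's reaction forwards together with the 3,5-difluorophenyl member's backwards.

Between the gas phase and the conductor-like model of acetonitrile the shifts in reaction energy are +10.8 kcal/mol for the 3,5-difluorophenyl member, +11.4 kcal/mol for the methyl member; the difference was -2.0 kcal/mol and becomes -1.4 kcal/mol: a change of 0.6 kcal/mol.

From 125 reactions of this class 151 pairs were formed and counted: a pair's difference changes by a median of 0.5 kcal/mol, against 10.8 kcal/mol for a reaction energy alone, both as sizes; in eight pairs out of ten the change is 1.1 kcal/mol or less; ranking is possible in the gas phase for 95 pairs: in the conductor-like model of acetonitrile the ranking comes out the same in 91, opposite in none, too close to call in 4; that count includes this pair.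

Given a further pair from this class, carry the difference in the gas phase over unchanged; eight times out of ten the difference in the conductor-like model of acetonitrile lies within 1.1 kcal/mol of that; the lower member stays the lower in 91 of 95 pairs that can be ranked; one reaction energy alone shifts by 10.8 kcal/mol in the median, at least double the 0.5 kcal/mol of a difference; the counts compare one setting with the other and give no verdict on the continuum model.

Held against that rule, this pair's difference changes by 0.6 kcal/mol, within the rule's 1.1 kcal/mol; and the methyl member keeps the lower reaction energy from the gas phase to the conductor-like model of acetonitrile.

How often such an estimate holds was counted on some computed cases of the class; for further cases it may hold less often.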